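`N/N=C(\O)[N:9]1[CH2:6][CH2:3]1`

The bonds change within a ring of three atoms at the saddle point: N9, C6 and C3. In the reactant `N/N=C(\O)[N:9]1[CH2:6][CH2:3]1` these atoms are the nitrogen and the two methylene carbons of an aziridine, and N9 also carries the carbon that bears the hydroxyl group and the hydrazone nitrogen. The product `N/N=C(\O)[N+:9]([CH2-:6])=[CH2:3]` keeps every atom of that side chain in place. The one bond that goes is C6-C3, which breaks, so the small ring of the drawn reactant opens while both carbons stay attached to N9. As drawn, the product has a positive formal charge on N9, a negative formal charge on C6, and a double bond from N9 to C3. The whole step reads `N/N=C(\O)[N:9]1[CH2:6][CH2:3]1>>N/N=C(\O)[N+:9]([CH2-:6])=[CH2:3]`.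

How high is the climb to the point where the two methylene carbons part? Where does the opened form stand against the closed one? And what becomes of these numbers when the energy is evaluated at another level?

An energy scale has to be fixed before any answer: energies are given in electronic energy at B3LYP-D3(BJ)/def2-SVP in the gas phase, unless something else is named, and a barrier is counted from the minimum at the reactant end of the path. The optimisation of the path yields a 42.9 kcal/mol barrier in electronic energy above the minimum at the reactant end of the path at B3LYP-D3(BJ)/def2-SVP in the gas phase. For the opened product the same treatment gives a reaction energy of 23.2 kcal/mol in electronic energy between the minima at the two ends of the path at B3LYP-D3(BJ)/def2-SVP in the gas phase.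

The next level in the series is applied as single points on these structures. The step then shows a 51.0 kcal/mol barrier in electronic energy above the minimum at the reactant end of the path at M06-2X/def2-TZVP//B3LYP-D3(BJ)/def2-SVP in the gas phase. Set against the starting value, in electronic energy in the gas phase, the change from B3LYP-D3(BJ)/def2-SVP to M06-2X/def2-TZVP//B3LYP-D3(BJ)/def2-SVP raises the barrier, counted from the minimum at the reactant end of the path, by 8.1 kcal/mol. The ring opening itself comes with a reaction energy of 32.9 kcal/mol in electronic energy between the minima at the two ends of the path at M06-2X/def2-TZVP//B3LYP-D3(BJ)/def2-SVP in the gas phase.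

The third level is treated in the same way. For the opened form it delivers a reaction energy of 32.5 kcal/mol in electronic energy between the minima at the two ends of the path at ωB97M-V/def2-TZVP//B3LYP-D3(BJ)/def2-SVP in the gas phase. The saddle point now stands at a 50.3 kcal/mol barrier in electronic energy above the minimum at the reactant end of the path at ωB97M-V/def2-TZVP//B3LYP-D3(BJ)/def2-SVP in the gas phase. Against the level of the geometry, in electronic energy in the gas phase, the change from B3LYP-D3(BJ)/def2-SVP to ωB97M-V/def2-TZVP//B3LYP-D3(BJ)/def2-SVP raises the barrier, counted from the minimum at the reactant end of the path, by 7.4 kcal/mol.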